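How far apart do two barriers of one saddle point lie for a step like this, and what margin should I keep on a further one?

Start with the groups as drawn, `C=[C:6](/[C:4](O)=[CH:1]\C)[NH:3]C>>C=[C:6]1[C-:4](O)[C@H:1](C)[N@H+:3]1C`: C1 carries a methyl group and a hydrogen, C4 a hydroxyl group, C6 a methylene end, and N3, which is bonded to C6, a methyl group and a hydrogen. The steps classed with this one are steps that start from one molecule, taken from a public data set and computed anew; they share one pattern of bonds with it: a carbon-nitrogen bond forms and a carbon-carbon double bond becomes a single bond. Of a structure only the changing bonds, and which of them have an atom in common, decide on membership; 10 non-hydrogen atoms is the largest member's size.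

The reactant is an open-chain diene: one double bond joins the methylene end to C6, the other joins C4 to C1, and a single bond links C6 to C4. The nitrogen N3 stands on one inner carbon of the diene, and C1 is the outer carbon on the other side. In this step N3 attacks that outer carbon: the N3-C1 bond forms, and C4-C1 drops to a single bond. The product holds a four-membered ring of N3, C1, C4 and C6. In it N3 bears a formal positive charge, C4 bears a formal negative charge beside its hydroxyl group, and C1 is now bonded to N3.

In this class one molecule passes through the saddle point; level, geometries and harmonic frequencies: B3LYP-D3(BJ)/def2-SVP, gas phase; both barriers count from the minimum at the reactant end of the path. Vibrations keep half a quantum each even at absolute zero: the zero-point energy; its change on the way to the saddle point goes into the barrier. With zero-point energy the barrier of this step reads 69.3 kcal/mol, in electronic energy 71.5 kcal/mol: they differ by the correction, -2.2 kcal/mol. Among 77 steps of this class the correction runs from -2.7 kcal/mol to -1.3 kcal/mol in four cases of five, with -2.0 kcal/mol as its median; the step told here lies inside that range. Taking 2.0 kcal/mol off the electronic barrier of each of these steps gave the one with zero-point energy to within 0.7 kcal/mol in at least four cases in five: the margin to keep. Tried on this step: 71.5 kcal/mol with 2.0 kcal/mol taken off comes to 69.5 kcal/mol; the calculation gives 69.3 kcal/mol: 0.2 kcal/mol off, inside the margin.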